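For the step `Clc1ccc([N:8]=[N+:5]=[N-:2])cc1.C[CH:9]=[CH2:3]>>C[C@H:9]1[N:8](c2ccc(Cl)cc2)[N:5]=[N:2][CH2:3]1`, how high is the barrier, how long are the two forming bonds at the saddle point, and what does that saddle point look like?

On seeing the structures the forecaster thought that the orbital match between these two molecules would not be strong. As drawn, from left to right, this step is a 1,3-dipolar cycloaddition of an azide to an alkene. Partner A is `[N-:2]=[N+:5]=[N:8]c1ccc(Cl)cc1`, which bears N2, N5 and N8, and partner B is `[CH2:3]=[CH:9]C`, which bears C3 and C9. N8 bears the chlorophenyl ring, C9 bears the methyl group and C3 is the methylene end of the alkene. In the drawing N8-C9 and N2-C3 form, N8-N5 and C9-C3 each drop to a single bond, and a ring of five atoms closes.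

The forecaster reasoned that the methyl group on C9 would raise the donor orbital of the alkene a little. It reasoned that N8 would be the more nucleophilic end of the azide and, probably mistakenly, that C9 would be the more electron-rich carbon, which in propene is the methylene carbon C3. On that premise the forecaster judged the pairing of N8 with C9 to be less than ideal. That supposed mismatch should push the barrier up somewhat. Azide delocalization and alkene pi bonding should also be lost ahead of the new bonds. The forecaster concluded that these costs should make for a raised barrier. The supposed mismatch should also hold N8-C9 back, so the forecaster expected it to be the longer forming bond at the saddle point. N2 would be relatively free and should stand closer to C3. Both bonds should be only partly formed there, with lengths above their final single-bond values. The forecaster concluded that the transition state would be central.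

Turning to the calculation, here the level is ωB97M-V/def2-TZVP//B3LYP-D3(BJ)/def2-SVP in the gas phase, energies are told in electronic energy and a barrier is measured from the complex of the two partners, save where something else is named. The path runs in one stage. The height of its saddle point comes next. On the geometries optimised at B3LYP-D3(BJ)/def2-SVP, the saddle point's and those of the minima on both sides, the barrier in electronic energy above the complex of the two partners in the gas phase comes to 18.3 kcal/mol at B3LYP-D3(BJ)/def2-SVP, 17.9 kcal/mol at PBE0-D3(BJ)/def2-SVP, 19.5 kcal/mol at PBE0-D3(BJ)/def2-TZVP, 23.1 kcal/mol at ωB97X-D/6-311+G(d,p) and 23.4 kcal/mol at ωB97M-V/def2-TZVP. The blind forecast of 24.0 kcal/mol for the barrier in electronic energy above the complex of the two partners at ωB97M-V/def2-TZVP//B3LYP-D3(BJ)/def2-SVP in the gas phase lies 0.6 kcal/mol over the calculated value and counts as a hit. The path closes at the product, with a -26.8 kcal/mol reaction energy at ωB97M-V/def2-TZVP//B3LYP-D3(BJ)/def2-SVP in the gas phase, in electronic energy, between the minima at the two ends of the path.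

Now the partners themselves. The electronic distortion energy of partner B at B3LYP-D3(BJ)/def2-SVP in the gas phase, 6.7 kcal/mol, is smaller than that of partner A, 22.1 kcal/mol. The two distorted partners then meet with an electronic interaction energy of -16.1 kcal/mol between the two distorted partners at the transition state at B3LYP-D3(BJ)/def2-SVP in the gas phase. From here on, bond orders are Wiberg bond orders in the IAO basis and charges are IAO charges, at B3LYP-D3(BJ)/def2-SVP. Between them, partner A has taken up 0.11 e of charge at the transition state and partner B has given up 0.11 e of charge at the transition state.

Next comes the geometry of the saddle point, a structure with a single imaginary frequency of 366i cm-1. At the methyl-bearing carbon the structure has an N8-C9 distance of 2.22 Å at the transition state. The forecast of 2.35 Å for N8-C9 is 0.13 Å longer than the calculated value and counts as a hit. At the methylene end the structure has an N2-C3 distance of 2.09 Å. The forecast of 2.15 Å for N2-C3 is 0.06 Å longer than the calculated value and counts as a hit. For scale, the finished ring has an N8-C9 distance of 1.47 Å at the product end of the path and an N2-C3 distance of 1.48 Å.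

Across the forming bonds the saddle point has an N8-C9 bond order of 0.29 at the transition state and an N2-C3 bond order of 0.39. Inside the partners the structure keeps an N8-N5 bond order of 1.38, a C9-C3 bond order of 1.54 and an N2-N5 bond order of 2.08. N8-C9 stands at 30% of its change in bond order, and N2-C3 stands at 39% of its change in bond order. The two forming bonds have made 35% of their change in bond order on average, with a synchronicity of 0.87 at the transition state. The blind forecast that the transition state would be central does not hold: this is an early transition state.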